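`[CoH:3]<-1(<-[CH:1](CCn2ncc3c(ncnc32)SCc2ccccc2)=[CH2:5]1)(<-[C-]#[O+])(<-[C-:2]#[O+])<-[C-]#[O+]`

Next to the metal Co3 stand the hydrogen H3 and the alkene C1-C5, held side-on, together with the carbonyl ligands, one of which contains C2. From C1 a chain runs to a fused ring system, a five-membered pyrazole joined to a six-membered pyrimidine, and that system carries a benzylsulfanyl group: `[CoH:3]<-1(<-[CH:1](CCn2ncc3c(ncnc32)SCc2ccccc2)=[CH2:5]1)(<-[C-]#[O+])(<-[C-:2]#[O+])<-[C-]#[O+]>>[Co:3](<-[C-]#[O+])(<-[C-:2]#[O+])([CH2:5][CH2:1]CCn1c2c(cn1)c(ncn2)SCc1ccccc1)<-[C-]#[O+]`. At the start Co3 bears three carbon monoxide ligands. In kind, the step is an insertion of an alkene into a cobalt-hydrogen bond that gives the linear alkyl. C1-H3 forms while Co3-H3 and Co3-C1 turn into an agostic contact. In the end drawing C5 has a single bond to Co3, C1 is a methylene group inside the chain, and the fused ring system with its benzylsulfanyl group is unchanged.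

The drawing leaves three questions open. Is H3 still attached to the metal at the end? How does the alkene stand towards the metal-hydrogen bond at the start? Where does C2 stand in relation to H3? Though it is not drawn, at the end H3 and C1 are still held by Co3, an agostic contact. At the start the alkene is already lined up with the bond from Co3 to H3. At the start C2 stands opposite H3 on Co3, and at the end it stands beside H3.

Both geometries and energies rest on a neural network potential named OrbMol v2; OrbMol v2 approximates ωB97M-V/def2-TZVPD, and a small network taught at this level on similar steps corrected both geometries and energies. The atoms that carry the motion are Co3, H3, C1 and C5, and the answer now follows them through the three points. C1-H3 goes from 1.65 Å at the saddle to 1.17 Å in the second minimum. Co3-H3 moves from 1.48 Å in the first minimum to 1.49 Å at the saddle and to 1.74 Å in the second minimum. In the first minimum Co3-C1 is 2.23 Å, at the transition state 2.15 Å, in the second minimum 2.22 Å. C1-C5 goes from 1.36 Å in the first minimum to 1.40 Å in the transition structure and to 1.50 Å in the second minimum. Co3-C5 is 2.09 Å in the transition structure and 1.96 Å in the second minimum. The angle C5-Co3-H3 measures 89° at the saddle, and the angle Co3-H3-C1 is 86° at the transition state. In the first minimum Co3-C2 is 1.80 Å, at the saddle point 1.78 Å, in the second minimum 1.78 Å.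

The scale is gas-phase electronic energy, from the starting form. The path passes over a saddle point 1.6 kcal/mol above the start. One starting conformer stands behind the barrier. The second minimum sits 7.2 kcal/mol below the first, and it faces a barrier that comes to 8.8 kcal/mol for the way back. In one direction, forward or back, the barrier lies near the method's error. Electronic energies contain no zero-point energy, and a hydrogen moves in this step. All three points were computed as singlets. Forms with the ligands rearranged were not computed. No other reactive group of the molecule was tried. Only this one step of the cycle was computed. Which carbon ends on cobalt was set by the drawing and not found by the calculation.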